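Ethoxy member: `CCO[C:8]1=[CH:4][CH:7]=[CH:5][C:1](C)(C)[S:6]1>>CCO[C:8](/[CH:4]=[CH:7]\[CH:5]=[C:1](C)C)=[S:6]`

Acetoxy member: `CC(=O)O[C:8]1=[CH:4][CH:7]=[CH:5][C:1](C)(C)[S:6]1>>CC(=O)O[C:8](/[CH:4]=[CH:7]\[CH:5]=[C:1](C)C)=[S:6]`

As drawn, from left to right, either reaction is a six-electron ring opening of a 2H-thiopyran, in which the bond from sulfur to the saturated ring carbon breaks, to an open-chain thiocarbonyl compound with a cis middle double bond.

One group is all that separates the two starting molecules: the ethoxy member has an ethoxy group on C8, and the acetoxy member has an acetoxy group on that carbon. Each starting molecule is a six-membered ring with one sulfur atom in it. Going round the ring, S6 is bonded to C8 and to C1, C8 is double-bonded to C4, C4 is joined to C7, C7 is double-bonded to C5, and C5 is joined to C1. C1 is the saturated ring carbon and carries two methyl groups. In both members S6-C1 breaks, and no new bond joins atoms that were apart, so the ring opens into a chain. S6-C8 rises to a double bond, C1-C5 rises to a double bond and C7-C4 rises to a double bond. C5-C7 drops to a single bond and C4-C8 drops to a single bond. The changed group is attached through its oxygen to C8, the ring carbon next to S6, and S6 is the sulfur end of the bond that breaks. In each product the chain runs from C8, which holds the changed group and the sulfur, through C4, C7 and C5 to C1.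

The energies at both levels rest on the geometries optimised at B3LYP-D3(BJ)/def2-SVP; both members' barriers are counted from the reactant at its lowest located minimum; the numbers compared are electronic energies in the gas phase; gaps of 1.0 kcal/mol or less are left uncalled.

At M06-2X/def2-TZVP one finds a barrier of 24.4 kcal/mol for the ethoxy member and of 28.9 kcal/mol for the acetoxy member; the gap is 4.5 kcal/mol, and the lower barrier is the ethoxy member's.

At ωB97M-V/def2-TZVP the barrier is 25.4 kcal/mol for the ethoxy member and 30.2 kcal/mol for the acetoxy member: the ethoxy member has the lower one, by 4.8 kcal/mol.

Set against M06-2X/def2-TZVP, ωB97M-V/def2-TZVP moves the ethoxy member's barrier by +1.0 kcal/mol and the acetoxy member's by +1.3 kcal/mol; the gap between the two, counted as the acetoxy member's barrier less the ethoxy member's, changes from +4.5 kcal/mol to +4.8 kcal/mol, by 0.3 kcal/mol.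

With 263 pairs of 242 reactions of this class counted, a gap moves by 0.2 kcal/mol in the median where a barrier moves by 1.2 kcal/mol (sizes alone), and by 0.4 kcal/mol or less in eight pairs of ten; the order that is called at M06-2X/def2-TZVP, in 154 pairs, stands at ωB97M-V/def2-TZVP in 148, is turned round in none and is too close to call in 6; this pair is among those counted.

When a further pair of the class is taken up, carry the gap over from M06-2X/def2-TZVP to ωB97M-V/def2-TZVP unchanged and allow 0.4 kcal/mol, which covers eight cases of ten; a barrier by itself moves by 1.2 kcal/mol in the median, at least twice as far as a gap (0.2 kcal/mol); what is counted is how the change of level carries through a pair, not the error of either level.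

With 0.3 kcal/mol, the move of this pair's gap lies within the 0.4 kcal/mol that eight of ten keep; the order of the two holds, with the ethoxy member the lower at M06-2X/def2-TZVP as at ωB97M-V/def2-TZVP.

How often such an estimate holds was counted on some computed cases of the class; for further cases it may hold less often.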